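`C[C:8]([O:5][C@H:7](CO)[CH:6]=[CH2:1])=[CH2:4]`

Two bonds to track: C4-C1 forms and O5-C7 breaks. In the same step C8-O5 rises to a double bond and C7-C6 rises to a double bond, while C4-C8 drops to a single bond and C6-C1 drops to a single bond.

Starting material, with its labels: `C[C:8]([O:5][C@H:7](CO)[CH:6]=[CH2:1])=[CH2:4]`. It is an open-chain ether, and O5 is the ether oxygen, with C8 on one side and C7 on the other. C8 is an alkene carbon: it bears a methyl group and is double-bonded to the methylene end C4. C7 is a saturated carbon with one hydrogen, a hydroxymethyl group and a vinyl group made up of C6 and the methylene end C1. C7 is the one stereocentre in the drawing.

Read along the chain, the reacting atoms run C4, C8, O5, C7, C6, C1, and joining C1 to C4 closes them up. At the transition state these atoms form a ring of six, in the shape of a boat. The methyl group stays on C8 and the hydroxymethyl group stays on C7, and neither is attached through a bond on the list of changes. The alcohol is there on both sides of the arrow, unlabelled.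

Product, with its labels: `C[C:8](=[O:5])[CH2:4][CH2:1]/[CH:6]=[CH:7]/CO`. Reactant and product are isomers, and the product is an unbranched chain of seven carbons. Walking along it: the methyl group, the ketone carbon C8 with O5 as its carbonyl oxygen, the two methylene groups C4 and C1 side by side, the alkene carbons C6 and C7, and the hydroxymethyl group at the other end. So the methyl group now sits on a ketone, and the hydroxymethyl group sits on an alkene carbon. The double bond between C6 and C7 is drawn trans, and the product has no stereocentre.

31 reactions that we have computed ourselves make up a card of this reaction's class: each, as drawn, a Claisen-type [3,3]-sigmatropic rearrangement of an allyl vinyl or allyl aryl ether, sulfide or amine, each with a path that joins its two ends; all of them are computed here along the path that passes through a boat-shaped saddle point and forms the new stereogenic double bond in the (E) form, start from a 2,4-disubstituted allyl vinyl ether, and vary in the group on the oxygen-bearing allyl carbon, with a methyl group on the oxygen-bearing vinyl carbon. Energies are electronic energies at ωB97M-V/def2-TZVP//B3LYP-D3(BJ)/def2-SVP in the gas phase; a barrier counts from the minimum at the reactant end of the path. The card's barriers have a median of 30.1 kcal/mol; eight of ten lie between 27.0 kcal/mol and 34.2 kcal/mol. The card's test on itself: each member is left out in turn and given the median of the others; the mean absolute error is 3.1 kcal/mol, and 13% of the estimates lie within two kcal/mol. The card's estimate for this reaction, made without it, comes to 29.8 kcal/mol. Calculated, the barrier is 33.1 kcal/mol. That lies inside the span of the card's middle eight tenths. The estimate came out 3.3 kcal/mol too low, a miss about as large as the card's mean error of 3.1 kcal/mol. At the saddle point, C4-C1: between 2.44 Å and 2.60 Å in eight of ten of the card's reactions, 2.52 Å by the card's estimate, 2.49 Å in the calculation; O5-C7: between 1.95 Å and 2.00 Å in eight of ten of the card's reactions, 1.98 Å by the card's estimate, 2.00 Å in the calculation. By how far its bonds have changed, this is a central transition state.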